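`CC[N+:6](=[CH2:1])[O-:4].Brc1ccc([C:7]#[CH:5])cc1`

Student: I have a nitrone and an alkyne here. Can you walk me through what happens when the two react, one step at a time?

Tutor: Of course, and we will begin with the bonds. Two bonds have to be made, C1-C5 and O4-C7, and as drawn none has to be broken outright. In the drawing, C1-N6 drops to a single bond, and C5-C7 is a triple bond in the alkyne and a double bond in the ring. Written out with those labels, the reaction is `CC[N+:6](=[CH2:1])[O-:4].Brc1ccc([C:7]#[CH:5])cc1>>CC[N:6]1[CH2:1][CH:5]=[C:7](c2ccc(Br)cc2)[O:4]1`. As drawn, from left to right, this step is a 1,3-dipolar cycloaddition of a nitrone to an alkyne.

Now let us place each atom. C1 is the methylene end of the nitrone, bonded to N6, and N6 also bears the ethyl group and O4. N6 carries a formal plus charge and O4 a formal minus charge; in the product both are neutral. On the alkyne, C5 is the terminal carbon with its hydrogen, and C7 holds the benzene ring, which has bromine on the carbon across from C7. So C1 joins the terminal carbon and O4 joins the carbon with the ring. The new ring in the product runs through N6, C1, C5, C7 and O4, which makes five atoms.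

Two conventions will serve us from here on. What follows is electronic energy at B3LYP-D3(BJ)/def2-SVP in the gas phase, with each barrier counted from the complex of the two partners, wherever nothing else is named. Charges are IAO charges and bond orders are Wiberg bond orders in the IAO basis.

Now take C1-C5 and O4-C7 and read them along the path. At 26% of the stretch of the path in which the bonds change, the electronic energy at B3LYP-D3(BJ)/def2-SVP in the gas phase is 13.0 kcal/mol above the complex of the two partners, with C1-C5 at 2.27 Å (bond order 0.23), O4-C7 at 2.37 Å (0.15).

How high is the barrier to joining C1 to C5 and O4 to C7? The calculation gives a barrier of 14.4 kcal/mol above the complex of the two partners, in electronic energy at B3LYP-D3(BJ)/def2-SVP in the gas phase. Beside it stands a barrier of 18.0 kcal/mol above the complex of the two partners, in electronic energy at ωB97M-V/def2-TZVP//B3LYP-D3(BJ)/def2-SVP in the gas phase.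

Where does the transition state for joining these atoms lie? The transition state comes at 36% of the stretch of the path in which the bonds change. Is it early or late for C1-C5 and O4-C7? Early or late is judged here by the bond orders: on average the two forming bonds have come 31% of their way at the transition state (early under 40%, late over 60%), which makes it early; the place on the way, in per cent of the stretch, is a second measure.

Do C1-C5 and O4-C7 change together, or one after the other? Along the path C1-C5 changes before O4-C7. And where does each of them reach the middle of its change? C1-C5 reaches half of its change at 43% of the stretch of the path in which the bonds change. O4-C7 reaches half of its change at 64% of that stretch. The path has a single stage.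

Finally, look once more at C1-C5 and O4-C7 in the new ring. At 100% of the stretch of the path in which the bonds change, the electronic energy at B3LYP-D3(BJ)/def2-SVP in the gas phase is 30.1 kcal/mol below the complex of the two partners, with C1-C5 at 1.53 Å (bond order 0.99), O4-C7 at 1.45 Å (0.97). At 100% of that stretch the path is not yet at its end: the energy there lies 13.0 kcal/mol above the minimum at the product end of the path. The step has a reaction energy that comes to -43.1 kcal/mol between the minima at the two ends of the path, in electronic energy at B3LYP-D3(BJ)/def2-SVP in the gas phase.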